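`Fc1ccc([C:4]#[N+:8][CH2-:6])cc1.CC(C)[C:3]#[CH:2]`

When the group on C3 of the alkyne is changed from isopropyl to 4-fluorophenyl, what happens to the barrier and to each forming bond at the transition state?

The isopropyl member is `Fc1ccc([C:4]#[N+:8][CH2-:6])cc1.CC(C)[C:3]#[CH:2]>>CC(C)[C:3]1=[CH:2][C:4](c2ccc(F)cc2)=[N:8][CH2:6]1`, and the 4-fluorophenyl member is `Fc1ccc([C:4]#[N+:8][CH2-:6])cc1.Fc1ccc([C:3]#[CH:2])cc1>>Fc1ccc([C:4]2=[N:8][CH2:6][C:3](c3ccc(F)cc3)=[CH:2]2)cc1`. Both start from `[CH2-:6][N+:8]#[C:4]c1ccc(F)cc1`, and the one change lies in the alkyne, `[CH:2]#[C:3]C(C)C` in one member and `[CH:2]#[C:3]c1ccc(F)cc1` in the other. Each product holds a five-membered ring with one nitrogen atom. Two bonds form, C4-C2 and C6-C3. The varied group stands directly on C3, an atom that gains a bond in this step, while C2 carries a hydrogen in both members. Two things are open. How high is the barrier with each group? And does the change reach the bond at C3 alone, or the bond at C2 as well?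

All energies here share one convention: the level is ωB97M-V/def2-TZVP//B3LYP-D3(BJ)/def2-SVP in the gas phase, the energies are given in electronic energy and a barrier is counted from the separated molecules, unless something else is named. In the calculation, going from the isopropyl member to the 4-fluorophenyl member lowers the barrier in electronic energy above the separated molecules at ωB97M-V/def2-TZVP//B3LYP-D3(BJ)/def2-SVP in the gas phase by 1.3 kcal/mol, from 10.0 kcal/mol to 8.7 kcal/mol.

Now the transition states. Start at the atom that carries the change: how long is C6-C3 there? In the optimised structures, C6-C3 at the transition state of the 4-fluorophenyl member, 2.60 Å, is longer than that bond at the transition state of the isopropyl member, 2.50 Å. What of the bond at the other alkyne carbon, the one bearing the hydrogen? Here C4-C2 at the transition state of the 4-fluorophenyl member, 2.36 Å, is shorter than that bond at the transition state of the isopropyl member, 2.45 Å. Each member can also be read on its own: C6-C3 at the transition state of the isopropyl member, 2.50 Å, is longer than C4-C2, 2.45 Å, and C4-C2 at the transition state of the 4-fluorophenyl member, 2.36 Å, is shorter than C6-C3, 2.60 Å.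

How far have the bonds come? For this measure, bond orders are Wiberg bond orders in the IAO basis, at B3LYP-D3(BJ)/def2-SVP. The mean share of their change in bond order that the two forming bonds have made at the transition state of the isopropyl member, 19%, and that at the transition state of the 4-fluorophenyl member, 18%, are about the same. On the position of the saddle point, the transition state is early in both members. Bond by bond, at the transition state of the isopropyl member, C6-C3 and C4-C2 are about equally far along. How evenly do the two bonds change in each member? The synchronicity at the transition state of the isopropyl member, 0.97, is larger than that at the transition state of the 4-fluorophenyl member, 0.87.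

Where does the step end? By the calculation, the reaction energy in electronic energy between the separate, relaxed molecules of the two sides at ωB97M-V/def2-TZVP//B3LYP-D3(BJ)/def2-SVP in the gas phase for the isopropyl member, -96.1 kcal/mol, and that for the 4-fluorophenyl member, -96.7 kcal/mol, are about the same.

How do the barrier and the C6-C3 distance at the transition state stand in this pair?

In this pair the lower barrier in electronic energy above the separated molecules at ωB97M-V/def2-TZVP//B3LYP-D3(BJ)/def2-SVP in the gas phase goes with the longer C6-C3 distance at the transition state.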